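Question: which bonds have to be made and broken in `c1ccc(-c2ccccc2[C:7]2=[CH:5][C:1](=[O:3])[C:4](=[O:9])[O:2]2)nc1>>c1ccc(-c2ccccc2[C:7]([CH:5]=[C:1]=[O:3])=[O:2])nc1.[C-:4]#[O+:9]`, and where does this step stand in its class?

Answer: O2-C4 and C4-C1 are the two bonds that have to be broken, and every other bond that changes joins atoms already bonded in the reactant. The step drawn here, read from left to right, is a loss of carbon monoxide from a furan-2,3-dione to an alpha-oxoketene.

The reactant is built on a five-membered ring of one oxygen and four carbons. O2 is the ring oxygen, bonded to C4 and C7. C4 is a carbonyl carbon bearing O9 and is bonded to C1, a second carbonyl carbon, which bears O3. C1 is bonded to C5, which carries one hydrogen and is double-bonded to C7. C7 carries the aryl substituent: a phenyl ring with a pyridyl ring at its ortho position, attached through the pyridine carbon next to nitrogen.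

The product side holds two separate molecules. One is the alpha-oxoketene `[O:3]=[C:1]=[CH:5][C:7](=[O:2])c1ccccc1-c1ccccn1`, and the other is carbon monoxide, `[C-:4]#[O+:9]`, made up of C4 and O9. With O2-C4 gone, O2 is bonded to C7 alone, and O2-C7 rises to a double bond. C7 is a ketone carbon in the product, bonded to the aryl substituent and to C5, and C5-C7 drops to a single bond. With C4-C1 gone, C1-C5 rises to a double bond, and C1 is the ketene carbon, double-bonded to both C5 and O3. C4-O9 rises to a triple bond, drawn with a formal negative charge on C4 and a formal positive charge on O9.

The energies are electronic, in the gas phase; by reaction energy is meant the difference between the separate, relaxed molecules of the two sides; both levels are run on one set of geometries, from B3LYP-D3(BJ)/def2-SVP. For this step the calculation gives a reaction energy of 22.1 kcal/mol at B3LYP-D3(BJ)/def2-SVP and of 14.5 kcal/mol at ωB97M-V/def2-TZVP: the reaction energy shifts by -7.6 kcal/mol. In this class, with 350 steps counted, the shift has its median at -8.0 kcal/mol; -8.7 kcal/mol to -6.3 kcal/mol holds eight of ten; this step, one of those counted, lies inside that span. Given a further step of the class, take 8.0 kcal/mol off the value at B3LYP-D3(BJ)/def2-SVP, and the result estimates its reaction energy at ωB97M-V/def2-TZVP, allowing 1.7 kcal/mol (how far the span above reaches from its median); that margin is on the change of level alone. This step by the rule: 22.1 kcal/mol less 8.0 kcal/mol comes to 14.1 kcal/mol, where ωB97M-V/def2-TZVP gives 14.5 kcal/mol, 0.4 kcal/mol away, inside the margin.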